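`C[C:4](=O)[NH:7][C:3](C)(N)[NH2:2]`

The bonds to account for are C4-N2, C4-N7, N2-C3 and C3-N7, all labelled in the reaction `C[C:4](=O)[NH:7][C:3](C)(N)[NH2:2]>>[H]/[N:7]=[C:3](/C)N.C[C:4](=O)[NH2:2]`. A carbon-nitrogen bond forms, two carbon-nitrogen bonds break and a carbon-nitrogen single bond becomes a double bond: this step and the other members of its class, steps that start from one molecule, taken from a public data set and computed anew, share this pattern of bonds. In the steps of one class the same bonds change and the same ones share an atom; the members have at most 10 non-hydrogen atoms. The reactant is one open-chain molecule in which an acetyl group is bonded to N7. C4 is the carbonyl carbon of that group: it bears a methyl group and the carbonyl oxygen, and its remaining bond goes to N7. N7 carries one hydrogen and links C4 to C3. C3 is a saturated carbon with four single bonds: to a methyl group, to an unlabelled amino group, to N7 and to N2. N2 is an amino nitrogen with two hydrogens. In the reactant, N2 and C4 share no bond, and the chain C3-N7 stands between them. In the step, C4-N2 forms, C4-N7 and N2-C3 break, and C3-N7 rises to a double bond. At the saddle point, C4, N2, C3 and N7 form a ring of four atoms. Two molecules result: acetamide, in which C4 now bears N2, and acetamidine, in which C3 now bears N7 through the new double bond. The geometries come from B3LYP-D3(BJ)/def2-SVP; the barriers, electronic energies in the gas phase, count from the minimum at the reactant end of the path. The barrier of this step: 56.6 kcal/mol at B3LYP/def2-SVP; 56.0 kcal/mol at B3LYP-D3(BJ)/def2-SVP; the move, -0.6 kcal/mol. Eight of ten of the 162 steps of its class computed alike show a move between -1.6 kcal/mol and +0.2 kcal/mol, with a median of -0.7 kcal/mol: this step lies inside that span. The class's median move, -0.7 kcal/mol, is smaller than the allowance, so it is the allowance that counts; for a next step of this class computed alike, add the class's median to its barrier at B3LYP/def2-SVP and allow 0.9 kcal/mol either way for the barrier at B3LYP-D3(BJ)/def2-SVP: eight of ten or more of the counted steps lay inside. With nothing added this step's barriers at B3LYP/def2-SVP and at B3LYP-D3(BJ)/def2-SVP lie 0.6 kcal/mol apart; with the median added the sum reads 55.9 kcal/mol and misses by 0.1 kcal/mol: within the allowance. This step is one of the 162 steps counted.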